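What happens in the step `c1(ccc(/[CH:3]=[CH:5]/[C:9](c2ccc(C)o2)=O)cc1)C(=O)N1CCN(CC1)c1c2c(cc(Cl)cc2)ncc1.[S-:1]CCO>>N1(CCN(CC1)c1ccnc2cc(ccc21)Cl)C(=O)c1ccc(cc1)[C@@H:3]([S:1]CCO)/[CH:5]=[C:9](\[O-])c1oc(C)cc1`, and how high is its barrier? C3 is an alkene carbon that carries a benzene ring, and that ring bears an amide carbonyl para to C3. C5, the other alkene carbon, is bonded to the carbonyl carbon C9, and C9 also carries a furan ring with a methyl group. S1 bears the negative charge and stands on a two-carbon chain that bears a hydroxyl group. C3-S1 forms, C5-C3 turns into a single bond, C9-C5 turns into a double bond and the bond from C9 to its oxygen turns into a single bond. In the product the oxygen on C9 bears the negative charge.

The drawing shows a conjugate addition of a thiolate to an unsaturated carbonyl compound.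

The forecaster had the drawings, the changing bonds, the method and the questions, and no number. The forecaster reasoned that a soft sulfur anion and a good soft acceptor should give a low intrinsic barrier. It thought the bare thiolate would attack readily in the gas phase. The forecaster argued that the anion would have to give up part of its binding to the substrate at the transition state, and that attack at C3 would cost the conjugation between the ring and the alkene. It expected a shallow energy profile to keep the forming C3-S1 bond longer than a normal single bond at the saddle point. A neural network potential named OrbMol v2 supplied energies and structures. The potential approximates ωB97M-V/def2-TZVPD. Energies and geometries both include a correction from a small network trained on like steps at the potential's target DFT level.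

The transition state comes next. The optimised saddle point has a C3-S1 distance of 2.39 Å at the saddle point, beside C3-S1 at 1.91 Å at the product end. The blind guess of 2.42 Å for C3-S1 in the transition state turned out 0.03 Å too long. GFN2-xTB gave the Wiberg bond orders and the charges. The same structure has a bond order of 0.36 for C3-S1 in the transition structure, a bond order of 1.46 for C5-C3 and a bond order of 1.22 for C9-C5. Which partner gives electrons? The hydroxyethanethiolate has given up electron density at the transition state, and the substrate has taken up electron density at the transition state.

How large is the barrier, and what is the energy balance of the step? Barriers count from the two partners' complex, as gas-phase electronic energy. The calculation yields an activation barrier of 2.5 kcal/mol. The blind forecast of 6.0 kcal/mol for the barrier turned out 3.5 kcal/mol too high. For the step as a whole, the computed value is an energy change of -1.1 kcal/mol between the minima at either end. A single arrangement and conformer of the partners was followed, and a lower one is not ruled out. Not drawn is a hydrogen bond at all three points, from a hydroxyl hydrogen to S1. One barrier of the step, forward or back, is near the error of the method. The saddle point lies below the separated partners.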